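Let us start with what is on the board: `CS[C:8](=[S:3])[O:2][C@@H:6](CCc1ccco1)[CH3:5]>>CS[C:8]([SH:3])=[O:2].c1coc(CC[CH:6]=[CH2:5])c1`. C8 carries a methylthio group, the thione sulfur S3 and the oxygen O2. O2 is bonded to C6, and C6 bears the methyl carbon C5, which holds H5, and a two-carbon chain that ends in a furan ring.

As drawn, from left to right, this step is a Chugaev elimination.

The H5-S3 bond forms, H5-C5 and C6-O2 break, and the reacting atoms make a ring of six atoms at the transition state. C5-C6 rises to a double bond, O2-C8 rises to a double bond, and C8-S3 drops to a single bond.

How high is the climb? The forecaster reasoned that a methyl hydrogen leaves less willingly than one on a more substituted carbon. It thought the furylethyl chain plays no electronic role. From the structures one would expect a barrier nudged up by that methyl hydrogen. For the whole step, the forecaster reasoned that trading a weak carbon-sulfur pi bond for a strong carbonyl pi bond is the decisive gain. It thought this gain roughly offsets the cost of turning sigma bonds into a weaker alkene pi bond. The step should then be close to thermoneutral and slightly downhill.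

Now we count. Energies are given in electronic energy at ωB97M-V/def2-TZVP//B3LYP-D3(BJ)/def2-SVP in the gas phase and a barrier is counted from the reactant at its lowest located minimum, unless something else is named. We begin with the bare electronic energy, where the calculation finds a barrier of 42.4 kcal/mol in electronic energy above the reactant at its lowest located minimum at ωB97M-V/def2-TZVP//B3LYP-D3(BJ)/def2-SVP in the gas phase. The blind forecast of 37.0 kcal/mol for the barrier in electronic energy above the reactant at its lowest located minimum at ωB97M-V/def2-TZVP//B3LYP-D3(BJ)/def2-SVP in the gas phase came out 5.4 kcal/mol too low.

Zero-point energy comes next, and we write down a barrier of 38.2 kcal/mol in electronic energy with zero-point energy above the reactant at its lowest located minimum at ωB97M-V/def2-TZVP//B3LYP-D3(BJ)/def2-SVP in the gas phase. For enthalpy we have a barrier of 38.1 kcal/mol in enthalpy above the reactant at its lowest located minimum at ωB97M-V/def2-TZVP//B3LYP-D3(BJ)/def2-SVP in the gas phase.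

The free energy of activation is the difference in Gibbs free energy between the transition state and the reactant. Our first entry of that kind is a barrier of 38.4 kcal/mol in free energy (harmonic, 1 atm) above the reactant at its lowest located minimum at ωB97M-V/def2-TZVP//B3LYP-D3(BJ)/def2-SVP in the gas phase. Turning to the low modes, we find a barrier of 38.4 kcal/mol in free energy (low modes after Grimme, 1 atm) above the reactant at its lowest located minimum at ωB97M-V/def2-TZVP//B3LYP-D3(BJ)/def2-SVP in the gas phase. For the standard state we have a barrier of 38.4 kcal/mol in free energy (harmonic, 1 M) above the reactant at its lowest located minimum at ωB97M-V/def2-TZVP//B3LYP-D3(BJ)/def2-SVP in the gas phase. With both changes in place we have a barrier of 38.4 kcal/mol in free energy (low modes after Grimme, 1 M) above the reactant at its lowest located minimum at ωB97M-V/def2-TZVP//B3LYP-D3(BJ)/def2-SVP in the gas phase.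

The path also begins in a minimum of its own, a second zero for the count. That zero carries a barrier of 41.5 kcal/mol in electronic energy above the minimum at the reactant end of the path at ωB97M-V/def2-TZVP//B3LYP-D3(BJ)/def2-SVP in the gas phase.

Where does the step lead? We write down a reaction energy that comes to 10.4 kcal/mol in electronic energy between the minima at the two ends of the path at ωB97M-V/def2-TZVP//B3LYP-D3(BJ)/def2-SVP in the gas phase. We add a reaction energy that comes to 9.8 kcal/mol in electronic energy between the minima at the two ends of the path at B3LYP-D3(BJ)/def2-SVP in the gas phase. We close the ledger with a reaction energy that comes to 16.7 kcal/mol in electronic energy between the separate, relaxed molecules of the two sides at ωB97M-V/def2-TZVP//B3LYP-D3(BJ)/def2-SVP in the gas phase. The blind forecast of -3.0 kcal/mol for the reaction energy in electronic energy between the separate, relaxed molecules of the two sides at ωB97M-V/def2-TZVP//B3LYP-D3(BJ)/def2-SVP in the gas phase came out 19.7 kcal/mol too low.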